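Bonds to make and break, read off `CC(=O)OC[C:7]1([C:8](=O)[N:5]=[N+:2]=[N-:3])CC1>>CC(=O)OC[C:7]1([N:5]=[C:8]=O)CC1.[N:2]#[N:3]`: C7-N5 has to form, C7-C8 and N5-N2 have to break. The step drawn here, read from left to right, is a Curtius rearrangement.

Start with the reactant, `CC(=O)OC[C:7]1([C:8](=O)[N:5]=[N+:2]=[N-:3])CC1`. C7 is the hub: a quaternary carbon in a three-membered carbon ring, whose other two ring atoms are plain methylene carbons. Besides its two ring bonds, C7 carries two substituents. One is a methylene arm that ends in an acetate ester, joined through the ester oxygen. The other is C8, a carbonyl carbon whose oxygen has no label. C8 also has a single bond to N5, and N5 opens the azide group, a chain of three nitrogens: N5 is doubly bonded to N2, and N2 is doubly bonded to N3. N2 has the formal plus charge and N3 the formal minus charge.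

One molecule goes in and two come out. C7 gives up C8 and takes N5 as its new neighbour, while N5 parts from N2. C8-N5 rises to a double bond, and N2-N3 rises to a triple bond. New in `CC(=O)OC[C:7]1([N:5]=[C:8]=O)CC1` is the isocyanate group on C7: C7 now bears N5, N5 is doubly bonded to C8, and C8 bears its oxygen and N5 alone. N2 and N3 leave as `N#N`, with neither formal charge left. No ring bond is on the list of changes, and the acetate arm stays on C7 as drawn.

Counted from the reactant at its lowest located minimum: electronic energies, gas phase, geometries from B3LYP-D3(BJ)/def2-SVP throughout. -0.6 kcal/mol: by so much this step's barrier moves from B3LYP/def2-SVP, 39.3 kcal/mol, to B3LYP-D3(BJ)/def2-SVP, 38.7 kcal/mol. Of its class 203 steps are computed alike: for them that move has a median of +0.3 kcal/mol, and eight of ten lie between -0.2 kcal/mol and +0.6 kcal/mol: this step lies under the lower end of that span. Between B3LYP/def2-SVP and B3LYP-D3(BJ)/def2-SVP the class's median move is small, +0.3 kcal/mol: on a next step of this class computed alike it is the allowance that counts: 0.5 kcal/mol around the barrier at B3LYP/def2-SVP with the median added, as in eight of ten or more of these steps. Tried on this step: 39.6 kcal/mol expected, 38.7 kcal/mol found at B3LYP-D3(BJ)/def2-SVP: off by 0.9 kcal/mol, outside the allowance. This step's barrier is better taken from ωB97M-V/def2-TZVP, which on the same geometries gives 31.2 kcal/mol.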